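Student: How high is the barrier for shifting the methyl group in `C=C(C)C(N)=C=O`, and how close did a forecast made from the structures alone come?

Tutor: Begin with what the forecaster could see. It had the two drawn structures, the list of bonds that change, and the level and medium. It saw no number of the calculation. The whole step is `C=[C:9]([C:7](N)=[C:1]=O)[CH3:3]>>C=[C:9]=[C:7](N)[C:1](=O)[CH3:3]`. In the reactant the methyl carbon C3 is bonded to C9, C9 is bonded to C7, and C7 is bonded to C1, which carries the oxygen. In the product `C=[C:9]=[C:7](N)[C:1]([CH3:3])=O` the methyl carbon is bonded to C1. Between the two pictures C3-C1 forms and C3-C9 breaks, so the reacting atoms C3, C9, C7 and C1 make a ring of four atoms.

The forecaster reasoned that a methyl shift of this kind should be costly, because the migrating carbon could not overlap well with both termini at once. It thought that two features would soften the cost. The forecaster argued that C1 should welcome a methyl group with partial negative character. It reasoned that the amino group on C7 would stabilise positive character growing at C9, which is probably mistaken, since a donor on the middle carbon of an allyl-like unit cannot take up that charge by resonance. The forecaster pictured C3 bridging C9 and C1 by two long partial bonds. It reasoned that both partial bonds could exist only with the methyl group about equally placed between the termini, so it expected a central transition state. The forecaster expected the breaking bond to C9 to be slightly shorter than the forming bond to C1.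

Now to what stands against this.

Bond orders (Wiberg, IAO basis) and IAO charges are ours, at B3LYP-D3(BJ)/def2-SVP on the geometries of the RGD1 data set. The saddle point and the energies are that set's own: electronic energies at B3LYP-D3/TZVP in the gas phase, each side as the set optimised it. The set assigned the saddle point to this reaction with a trained classifier, and it reports no path followed from it at a DFT level.

At the saddle point the calculation gives 1.99 Å for C3-C1 and 2.04 Å for C3-C9 at the transition state. The bridging carbon is tied to its two neighbours by a bond order of 0.46 for C3-C1 and a bond order of 0.44 for C3-C9. On how far the pair has changed: on average the two forming and breaking bonds stand at 51% of their change in bond order. For the charges in the bridge the calculation gives -0.50 e on C3 and 0.35 e on C1.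

Next the energies. The calculation gives a barrier above the reactant that comes to 67.3 kcal/mol. Between the two sides it gives a reaction energy that comes to -3.0 kcal/mol. For the way back it gives a reverse barrier of 70.3 kcal/mol above the product.

Now the verdicts, item by item. On the forming bond: the blind forecast of 2.12 Å for C3-C1 at the transition state is 0.13 Å longer than the calculated value and counts as a hit. On the breaking bond: the forecast of 2.02 Å for C3-C9 is 0.02 Å shorter than the calculated value and counts as a hit. On the look of the saddle point: the blind forecast that the transition state would be central holds: the saddle point is central. On the height: the blind forecast of 42.0 kcal/mol for the barrier lies 25.3 kcal/mol under the calculated value.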